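`COC(=O)[C:2]1=[CH:7][CH:5]=[CH:9][CH2:1][S:6]1>>COC(=O)[C:2](/[CH:7]=[CH:5]\[CH:9]=[CH2:1])=[S:6]`

`c1ccc(C[C:2]2=[CH:7][CH:5]=[CH:9][CH2:1][S:6]2)cc1>>c1ccc(C[C:2](=[S:6])/[CH:7]=[CH:5]\[CH:9]=[CH2:1])cc1`

The pair shown is made of two reactions of a single class: from left to right as drawn, a six-electron ring opening of a 2H-thiopyran, in which the bond from sulfur to the saturated ring carbon breaks, to an open-chain thiocarbonyl compound with a cis middle double bond each time.

Single change between the two structures: the group on C2. In the methoxycarbonyl member C2 carries an ester group, its carbonyl carbon attached to C2 and a methoxy on that carbon; in the benzyl member C2 carries a methylene bearing a phenyl ring. On the left-hand side each member is a six-membered ring with one sulfur in it. Read round the ring, the atoms are S6, C2, C7, C5, C9, C1, and C1 is the saturated carbon, a methylene between C9 and S6. On the right-hand side each member is an open chain: a thiocarbonyl at C2, then a carbon chain through C7, C5 and C9 that ends in a terminal methylene at C1. The bond changes, for both members: S6-C1 breaks, which opens the ring. S6-C2, C5-C7 and C1-C9 each rise to a double bond. C7-C2 and C9-C5, the two ring double bonds of the left-hand side, each drop to a single bond. The changed group stands on C2 on both sides, directly on an atom whose bonds change: on the left a ring carbon bonded to S6, on the right the thiocarbonyl carbon.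

Structures are not part of the comparison: reactants and products are the gas-phase ones in both media; reaction energies are ranked with their signs, the more negative being the lower, and not ranked at 1.0 kcal/mol or less apart; right-hand side less left-hand side, taken between the reactant and the product, each at its lowest located minimum: that is either member's reaction energy; the reaction energies compared are electronic ones, from the single level B3LYP-D3(BJ)/def2-SVP.

The methoxycarbonyl member has a reaction energy of 19.2 kcal/mol in the gas phase, the benzyl member one of 14.1 kcal/mol: the benzyl member is lower in reaction energy by 5.1 kcal/mol.

In a conductor-like polarizable continuum model of acetonitrile the reaction energy of the methoxycarbonyl member is 19.3 kcal/mol and that of the benzyl member 13.8 kcal/mol; the benzyl member's reaction energy is the lower of the two, by 5.5 kcal/mol.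

On paper, the benzyl member's reaction forwards and the methoxycarbonyl member's backwards add up to an exchange, whose energy is the benzyl member's reaction energy less the methoxycarbonyl member's.

The shifts from the gas phase to the conductor-like model of acetonitrile are +0.1 kcal/mol (the methoxycarbonyl member) and -0.3 kcal/mol (the benzyl member); with its sign, the difference is -5.1 kcal/mol before and -5.5 kcal/mol after the change, 0.4 kcal/mol apart.

In this class, where 222 pairs of 205 reactions are counted, a reaction energy shifts by 1.5 kcal/mol in the median, a difference by 0.6 kcal/mol (sizes only); eight in ten differences change by 1.3 kcal/mol at most; of 181 pairs with a lower member in the gas phase, that member is still the lower in the conductor-like model of acetonitrile in 173, the other one in none, and the call is too close in 8; this pair was itself counted.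

In the case of one more pair from this class, estimate the difference in the conductor-like model of acetonitrile by the one in the gas phase; eight times out of ten the two lie within 1.3 kcal/mol; in 173 of the 181 ranked pairs the lower member stays the same; the 0.6 kcal/mol of a difference compares with 1.5 kcal/mol for a reaction energy on its own: at least double; agreement between the two settings is counted; the accuracy of the continuum model is a separate matter.

This pair's own difference changes by 0.4 kcal/mol between the two settings, within the rule's 1.3 kcal/mol; the ranking is the same both times: the benzyl member lies lower in the gas phase and in the conductor-like model of acetonitrile.

How often such an estimate holds was counted on some computed cases of the class; for further cases it may hold less often.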